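In `C[C:1]#[N+:7][C-:4](c1ccccc1F)[CH:3]=[CH2:5]>>C[C:1]1=[N:7][C:4](c2ccccc2F)=[CH:3][CH2:5]1` the bond to be made is C1-C5, which closes the open chain on itself, and no bond is drawn as breaking outright: in the same step C3-C5 drops to a single bond, C4-C3 rises to a double bond, and C1-N7 goes from a triple to a double bond. The reactant is an open-chain molecule with two formal charges of opposite sign, the positive one on N7 and the negative one on C4. N7 stands between C1 and C4, joined to each of them. C1 carries a methyl group. C4 carries a phenyl ring with a fluorine atom in the ortho position, and it is also bonded to C3, which bears one hydrogen. C5 is the methylene end of the vinyl group that C3 belongs to. The product is a neutral molecule with a new five-membered ring that holds one nitrogen. In that ring C5 is a methylene carbon, bonded to C1 on one side and to C3 on the other.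

A card (the numbers of one class's reactions, counted together) of this reaction's class rests on 42 reactions that we have computed ourselves; each is, as drawn, a 1,5-electrocyclisation of a C-vinyl nitrile ylide; they all start from a C-vinyl nitrile ylide with methyl on the nitrile carbon and a second group on the carbanion carbon. The level is ωB97M-V/def2-TZVP//B3LYP-D3(BJ)/def2-SVP in the gas phase, the energies are electronic, and a barrier counts from the minimum at the reactant end of the path. Eight of ten barriers of the card lie between 7.8 kcal/mol and 9.3 kcal/mol; the median is 8.9 kcal/mol. On its own members, one left out at a time, the card's estimate errs by 0.4 kcal/mol on the mean and stays within two kcal/mol for 98% of them. For this reaction, left out of the count, the card says 8.9 kcal/mol. Computed for this reaction itself, the barrier is 8.4 kcal/mol. Held against the range that eight in ten of the card's barriers fill, this barrier lies inside it. By 0.5 kcal/mol the estimate is too high: a miss about as large as the card's mean error, 0.4 kcal/mol. At the saddle point, in eight of ten of the card's reactions C1-C5 measures between 2.41 Å and 2.47 Å; the card's estimate is 2.43 Å, the calculated length 2.43 Å.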